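A: Read the reactant of the vinyl member as drawn, `C=C[C:4](=O)[C:6](C)(N)[CH3:2]`. C6 is a carbon with four substituents: an amino group, a methyl group, the methyl carbon C2 that bears H2, and the carbonyl carbon C4. C4 bears the carbonyl oxygen and one further group, here vinyl.

B: And the products?

A: The whole step is `C=C[C:4](=O)[C:6](C)(N)[CH3:2]>>C[C:6](N)=[CH2:2].C=C[CH:4]=O`. C4-H2 forms, C2-H2 breaks and C6-C4 breaks. C6-C2 rises to a double bond. One product is the enamine `C=C(C)N`, the other an aldehyde, here `C=CC=O`.

B: Then the reacting atoms are C2, H2, C4 and C6. What ring do they make at the saddle point?

A: A ring of four atoms, in each of the four members.

B: What differs between the members?

A: Only the group on C4, which is itself a reacting atom. Besides vinyl there is hydrogen in `CC(C)(N)C=O`, (dimethylamino)methyl in `CN(C)CC(=O)C(C)(C)N` and isopropyl in `CC(C)C(=O)C(C)(C)N`. The enamine is common to all; the aldehyde varies. As drawn, the hydrogen member is an aldehyde on the reactant side too, and the other three are ketones. The vinyl member alone has a carbon-carbon double bond next to the carbonyl group.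

B: What would one expect for the barriers from the structures alone?

A: The forecaster reasoned that the ranking would rest on how well C4 accepts the hydrogen, on conjugation given up, and on relief in the breaking bond. It thought that the (dimethylamino)methyl group would pull electron density from C4 and that cleavage would relieve a loaded C6-C4 bond. That member was expected to have the smallest barrier. The forecaster argued that isopropyl would offer the same relief with no conjugation to give up, and it expected that member next. With hydrogen on C4 the forecaster pictured a relaxed C6-C4 bond that should cost more to break, and it expected that member in third place. The forecaster reasoned that vinyl would stabilise the reactant by conjugation, and that this would go missing as C4 pyramidalises. It thought that vinyl would also dull C4 as an acceptor, and it expected the vinyl member to have the greatest barrier.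

B: Before any energy, the conventions.

A: For everything below, the level is B3LYP-D3/TZVP in the gas phase and the energies are given in electronic energy, unless something else is named; a barrier is counted from the reactant as the data set optimised it on its own. The energies are the RGD1 data set's own, at B3LYP-D3/TZVP; the set assigned each saddle point to its reaction with a trained classifier and reports no path followed from any of them at a DFT level; bond orders and charges are ours, at B3LYP-D3(BJ)/def2-SVP on the data set's geometries.

B: Now the ranking.

A: On the four barriers: the blind forecast that the barriers would rise in the order the (dimethylamino)methyl member, the isopropyl member, the hydrogen member and the vinyl member does not hold: in rising order of the barrier in electronic energy at B3LYP-D3/TZVP in the gas phase (above the reactant as the data set optimised it on its own): the hydrogen member, 74.2 kcal/mol; the (dimethylamino)methyl member, 77.4 kcal/mol; the isopropyl member, 79.1 kcal/mol, and the vinyl member, 79.5 kcal/mol, about the same. The calculation finds a range of 5.3 kcal/mol between the smallest and the largest value of the barrier in electronic energy at B3LYP-D3/TZVP in the gas phase (above the reactant as the data set optimised it on its own) in the series.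

B: Which quantity to set beside that? Begin with the reaction energies.

A: Computed for the four, in rising order of the reaction energy in electronic energy at B3LYP-D3/TZVP in the gas phase (between the molecules of the two sides, each as the data set optimised it on its own): the vinyl member, 19.4 kcal/mol; the isopropyl member, 21.3 kcal/mol, and the (dimethylamino)methyl member, 21.9 kcal/mol, about the same; the hydrogen member, 23.8 kcal/mol.

B: Does the reaction energy go along with the barrier here?

A: Among the four members, in every pair that differs in both, the lower barrier in electronic energy at B3LYP-D3/TZVP in the gas phase goes with the higher reaction energy; in one further pair the barrier differs though the reaction energy does not.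

B: Now the geometry of the four-membered ring. How long is the carbon-carbon bond that breaks?

A: The optimised saddle points give, in rising order of the length of C6-C4 at the transition state: the hydrogen member, 1.78 Å; the (dimethylamino)methyl member, 1.82 Å; the isopropyl member, 1.86 Å, and the vinyl member, 1.88 Å, about the same.

B: Does that length go along with the barrier?

A: Among the four members, in every pair that differs in both, the lower barrier in electronic energy at B3LYP-D3/TZVP in the gas phase goes with the shorter C6-C4 distance at the transition state.

B: Turn to the hydrogen between its two carbons.

A: For the bond that breaks, in rising order of the length of C2-H2 at the transition state: the vinyl member, 1.47 Å; the isopropyl member, 1.53 Å, and the (dimethylamino)methyl member, 1.54 Å, and the hydrogen member, 1.56 Å, about the same. In the vinyl member, C2-H2 at the transition state of the vinyl member, 1.47 Å, is longer than C4-H2, 1.27 Å; in the hydrogen member, C4-H2 at the transition state of the hydrogen member, 1.25 Å, is shorter than C2-H2, 1.56 Å.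

B: How far has each bond changed, and by what yardstick?

A: A word on the terms: by bond order is meant the Wiberg bond order in the IAO basis, by charge the IAO charge, at B3LYP-D3(BJ)/def2-SVP on the data set's geometries. On that basis the transition state is central in all four members. For the vinyl member, at the transition state of the vinyl member, C6-C4 is less advanced than C2-H2. For the hydrogen member, at the transition state of the hydrogen member, C2-H2 is further along than C6-C4, and at the transition state of the hydrogen member, C4-H2 is further along than C6-C4.

B: And the charge on the atom that bears the varied group?

A: Across the members, in rising order of the charge on C4 at the transition state: the hydrogen member, 0.10 e; the (dimethylamino)methyl member, 0.23 e, and the isopropyl member, 0.23 e, and the vinyl member, 0.23 e, about the same.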